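`C=C[N:9]([NH2:8])[C:5](C)(C)[NH2:1]`

Notes on this one, structures first. C5 carries two methyl groups, the amino nitrogen N1 and the hydrazine nitrogen N9, and it has no hydrogen of its own. N9 holds a vinyl group besides its links to C5 and N8. N8 is the terminal amino nitrogen, and H8 is one of its two hydrogens. N1 also has two hydrogens.

Written out, the step is `C=C[N:9]([NH2:8])[C:5](C)(C)[NH2:1]>>[H]/[N:8]=[N+:9](\C=C)[C-:5](C)C.[NH3:1]`. On the right stand ammonia, `[NH3:1]`, and the fragment `[H]/[N:8]=[N+:9](\C=C)[C-:5](C)C`. Reading the drawing: C5-N1 breaks, N8-H8 breaks, and the new bond N1-H8 forms. Two bonds break and one forms, all in this one step. Ammonia is made of N1, its two hydrogens and H8. The fragment is drawn with a double bond between N8 and N9, a formal positive charge on N9 and a formal negative charge on C5. One convention for later: bond orders are Wiberg bond orders in the IAO basis.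

The forecaster reasoned from the structures alone. The forecaster thought the product would be an isolated charge-separated species, and mistakenly saw little to stabilise the negative charge on C5, a charge that is in fact delocalised onto N8. The forecaster judged that the step would be strongly uphill. It concluded that the transition state should be late. It reasoned that N1 would be a good proton acceptor only once its bond to C5 had lengthened. The forecaster expected C5-N1 to change before N8-H8. It expected the hydrogen transfer to lag behind the cleavage. That should give a path in two stages through one saddle point. The forecaster pictured the hydrogen moving on a bent route from N8 to N1. It inferred a figure for the barrier from that route and from the charge-separated product.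

Now along the path, starting from the reactant end. Unless something else is named, an energy here is an electronic energy at B3LYP-D3(BJ)/def2-SVP in the gas phase, and a barrier is counted from the minimum at the reactant end of the path. The part to study is the stretch in which the bonds change, and there are three distances to keep an eye on: N1 to H8, C5 to N1, and N8 to H8.

Where on that stretch is the saddle point? The transition state comes at 51% of the stretch of the path in which the bonds change. And how high does it stand? The calculation gives a barrier of 49.2 kcal/mol in electronic energy above the minimum at the reactant end of the path at B3LYP-D3(BJ)/def2-SVP in the gas phase. Right beside it stands a barrier of 53.6 kcal/mol in electronic energy above the minimum at the reactant end of the path at ωB97M-V/def2-TZVP//B3LYP-D3(BJ)/def2-SVP in the gas phase. On that height, the blind forecast of 45.0 kcal/mol for the barrier in electronic energy above the minimum at the reactant end of the path at B3LYP-D3(BJ)/def2-SVP in the gas phase came out 4.2 kcal/mol too low.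

Now the geometry next to the saddle point. Where does H8 stand between N8 and N1 there, and how much of C5-N1 is still in place? At 49% of the stretch of the path in which the bonds change the electronic energy at B3LYP-D3(BJ)/def2-SVP in the gas phase is 49.2 kcal/mol above the minimum at the reactant end of the path, with N1-H8 at 1.14 Å (bond order 0.63), C5-N1 at 1.90 Å (0.51), N8-H8 at 1.53 Å (0.29). At the saddle point itself, the bonds can be compared in pairs. N8-H8 and N1-H8 are about equally far along at the transition state, and at the transition state, N1-H8 is further along than C5-N1. For the position of the saddle point, the blind forecast that the transition state would be late holds: judged by how far the bond changes have come, the transition state is late.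

Next, each bond's own progress along the stretch. N1-H8 reaches half of its change at 39% of the stretch of the path in which the bonds change; N8-H8 reaches half of its change at 39% of that stretch; C5-N1 reaches half of its change at 50% of that stretch. The blind forecast that C5-N1 would change before N8-H8 along the path has the numbers leaning against it: they put N8-H8 ahead, though not by enough on every measure for a firm call. Shape of the whole path next: the forecast that the path would run in two stages does not hold: the path runs in one stage.

Beyond the saddle point, the same three bonds get one more look. At 98% of the stretch of the path in which the bonds change the electronic energy at B3LYP-D3(BJ)/def2-SVP in the gas phase is 39.4 kcal/mol above the minimum at the reactant end of the path, with N1-H8 at 1.04 Å (bond order 0.84), C5-N1 at 2.36 Å (0.09), N8-H8 at 1.91 Å (0.09). The point at 98% of that stretch is not the path's end: its energy stands 10.8 kcal/mol above the minimum at the product end of the path. For the whole step the calculation finds a 28.6 kcal/mol reaction energy in electronic energy between the minima at the two ends of the path at B3LYP-D3(BJ)/def2-SVP in the gas phase.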